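`C/[CH:4]=[CH:6]/[CH:5]=[CH:9]/C#N.C[CH:3]=[O:2]`

Two bonds have to be made here. C9-C3 forms between the diene carbon that bears the cyano group and the carbonyl carbon of the aldehyde. C4-O2 forms between the methyl-bearing end of the diene and the carbonyl oxygen. No bond is broken outright. C9-C5 drops to a single bond, C6-C4 drops to a single bond, C3-O2 drops to a single bond, and C5-C6 rises to a double bond.

The diene `C/C=C/C=C/C#N` and the aldehyde `CC=O` thus give `C[C@@H]1C=C[C@H](C#N)[C@H](C)O1`, a ring of six members with one oxygen in it. At the saddle point the reacting atoms form a ring of six atoms, and its shape is endo.

How high is the barrier of this step? The question has several correct answers, and a convention is needed to begin with: energies are given in electronic energy at ωB97M-V/def2-TZVP//B3LYP-D3(BJ)/def2-SVP in the gas phase, unless something else is named, and a barrier is counted from the separated molecules.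

What is the climb on the bare potential surface? The calculation finds a barrier of 23.0 kcal/mol in electronic energy above the separated molecules at ωB97M-V/def2-TZVP//B3LYP-D3(BJ)/def2-SVP in the gas phase.

What does the zero-point energy of the vibrations do to it? Here going from electronic energy to electronic energy with zero-point energy at B3LYP-D3(BJ)/def2-SVP in the gas phase raises the barrier, counted from the separated molecules, by 2.4 kcal/mol. The saddle point then stands at a barrier of 25.5 kcal/mol in electronic energy with zero-point energy above the separated molecules at ωB97M-V/def2-TZVP//B3LYP-D3(BJ)/def2-SVP in the gas phase.

What comes of the thermal terms? With them included, the computed value is a barrier of 24.2 kcal/mol in enthalpy above the separated molecules at ωB97M-V/def2-TZVP//B3LYP-D3(BJ)/def2-SVP in the gas phase.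

Two molecules become one species at the saddle point. What does the step to free energy bring? According to the frequencies, going from electronic energy to free energy (harmonic, 1 atm) at B3LYP-D3(BJ)/def2-SVP in the gas phase raises the barrier, counted from the separated molecules, by 15.7 kcal/mol. The result is a barrier of 38.7 kcal/mol in free energy (harmonic, 1 atm) above the separated molecules at ωB97M-V/def2-TZVP//B3LYP-D3(BJ)/def2-SVP in the gas phase.

How much hangs on the softest vibrations being treated as harmonic? In the treatment after Grimme, the entropy of each vibration is placed between that of a harmonic oscillator and that of a free rotor, closer to the rotor the softer the vibration is, while zero-point energy and enthalpy stay harmonic. For this saddle point the treatment yields a barrier of 38.9 kcal/mol in free energy (low modes after Grimme, 1 atm) above the separated molecules at ωB97M-V/def2-TZVP//B3LYP-D3(BJ)/def2-SVP in the gas phase.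

Which standard state is meant? With harmonic entropies and the other standard state, the step has a barrier of 36.8 kcal/mol in free energy (harmonic, 1 M) above the separated molecules at ωB97M-V/def2-TZVP//B3LYP-D3(BJ)/def2-SVP in the gas phase. With both choices changed, the same saddle point carries a barrier of 37.0 kcal/mol in free energy (low modes after Grimme, 1 M) above the separated molecules at ωB97M-V/def2-TZVP//B3LYP-D3(BJ)/def2-SVP in the gas phase.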